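Student: The same ring can hand either its hydroxyl group or its methyl group across to the other carbon; which shift has which barrier, and how do the two saddle points look?

Start with what the drawing shows. The starting molecule is `CC1(O)CC(O)=NO1`, a five-membered ring that holds three carbons, one nitrogen and one oxygen. With the labels of the hydroxyl shift it reads `C[C:4]1([OH:5])C[C:7](O)=[N:9][O:6]1`, and with those of the methyl shift it reads `O[C:7]1=[N:9][O:6][C:4](O)([CH3:1])C1`. C4 carries a methyl group, whose carbon is C1, and a hydroxyl group, whose oxygen is O5. C4 is also bonded to the ring oxygen O6 and to the ring methylene group. That methylene group leads on to C7. C7 bears a hydroxyl group of its own and is drawn with a double bond to N9, and N9 is bonded to O6, which closes the ring.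

Now the fork. On path 2 the methyl group moves: C4-C1 breaks and C1-C7 forms, which gives `[CH3:1][C@@:7]1(O)C[C-:4](O)[O+:6]=[N:9]1`. On path 1 the hydroxyl group moves: C4-O5 breaks and C7-O5 forms, which gives `C[C-:4]1C[C:7](O)([OH:5])[N:9]=[O+:6]1`. Both products are drawn with a negative formal charge on C4 and a positive formal charge on O6, and in both drawings the double bond stands between O6 and N9.

What would one say from the structures alone? A forecaster who saw no number reasoned that the migrating group must cross the ring to C7 while the electrons of the breaking bond stay on C4. The forecaster argued that the lone pairs of the hydroxyl oxygen should let it start bonding to C7 while it still has its bond to C4. The forecaster pictured the oxygen as an internal nucleophile toward C7 in a bridged arrangement. For the methyl group it reasoned that, with no lone pair, bond breaking would have to come before any compensating bond making. The forecaster thought that the extra hydroxyl group on the carbanion of path 2 would not make up for this. The forecaster expected that both barriers would be very high and that the oxygen shift would lie well below the carbon shift.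

Before any energy, the convention: barriers are counted from the minimum at the reactant end of the path; unless something else is named they are given in electronic energy, in the gas phase, at ωB97M-V/def2-TZVP//B3LYP-D3(BJ)/def2-SVP. On the ranking of the two shifts, the blind forecast that path 1 would have the lower barrier holds: the barrier in electronic energy above the minimum at the reactant end of the path at ωB97M-V/def2-TZVP//B3LYP-D3(BJ)/def2-SVP in the gas phase on path 2, 84.1 kcal/mol, is higher than that on path 1, 65.6 kcal/mol. The blind forecast of 18.0 kcal/mol for the gap by which path 1 would lie below the other, both barriers taken in electronic energy above the minimum at the reactant end of the path at ωB97M-V/def2-TZVP//B3LYP-D3(BJ)/def2-SVP in the gas phase, came out 0.5 kcal/mol too small, which counts as a hit.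

Let us follow each path to its saddle point, path 2 to begin with. The optimised structure there has 2.03 Å for C1-C7 and 2.36 Å for C4-C1 at the transition state of path 2. A word on the measure of progress: the bond orders are of Wiberg's kind, in the IAO basis, at B3LYP-D3(BJ)/def2-SVP. By that measure C1-C7 has made 49% of its change in bond order at the transition state of path 2, and C4-C1 has made 73% of its change in bond order. The end of this path comes with a reaction energy on path 2 of 43.7 kcal/mol in electronic energy between the minima at the two ends of the path at ωB97M-V/def2-TZVP//B3LYP-D3(BJ)/def2-SVP in the gas phase.

Turn to path 1. Its saddle point shows 1.86 Å for C7-O5 and 2.21 Å for C4-O5 at the transition state of path 1. In bond order, C7-O5 has made 46% of its change in bond order, and C4-O5 has made 75% of its change in bond order. Going on to the product minimum, the calculation finds a reaction energy on path 1 of 45.9 kcal/mol in electronic energy between the minima at the two ends of the path at ωB97M-V/def2-TZVP//B3LYP-D3(BJ)/def2-SVP in the gas phase.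

Where do the saddle points stand along their paths? In the calculation, the transition state is late in both paths. Setting the two product sides next to each other, the reaction energy in electronic energy between the minima at the two ends of the path at ωB97M-V/def2-TZVP//B3LYP-D3(BJ)/def2-SVP in the gas phase on path 1, 45.9 kcal/mol, is higher than that on path 2, 43.7 kcal/mol.

Each barrier has a second value as well. The methyl shift has a barrier on path 2 of 80.2 kcal/mol in electronic energy above the minimum at the reactant end of the path at B3LYP-D3(BJ)/def2-SVP in the gas phase. The hydroxyl shift has a barrier on path 1 of 64.2 kcal/mol in electronic energy above the minimum at the reactant end of the path at B3LYP-D3(BJ)/def2-SVP in the gas phase.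

That leaves the answer to your question. As for the gap, the barrier in electronic energy above the minimum at the reactant end of the path at ωB97M-V/def2-TZVP//B3LYP-D3(BJ)/def2-SVP in the gas phase of path 2 lies 18.5 kcal/mol above that of path 1. On these computed barriers, path 1 is favoured over path 2, of the paths computed.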